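Start with the drawing: `Fc1cccc([C@@H:5]([CH:4]=[CH2:8])[O:1][C:2](C(Cl)(Cl)Cl)=[NH:9])c1>>Fc1cccc(/[CH:5]=[CH:4]\[CH2:8][NH:9][C:2](C(Cl)(Cl)Cl)=[O:1])c1`. On the left, C5 carries the fluorinated aryl ring and O1, and it is also bonded to the alkene carbon C4, whose partner C8 is a methylene end. C2 carries the trichloromethyl group, and it is bonded to O1 and to the nitrogen N9, which bears one hydrogen.

The step drawn here, read from left to right, is a [3,3]-sigmatropic rearrangement of an allylic imidate to an amide (the Overman type).

In the drawing, N9-C8 forms and O1-C5 breaks. C2-O1 rises to a double bond, N9-C2 drops to a single bond, C5-C4 rises to a double bond, and C4-C8 drops to a single bond. At the transition state the reacting atoms O1, C2, N9, C8, C4 and C5 make a ring of six atoms, in a chair.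

The forecaster reasoned that stretching O1-C5 would build positive charge at C5, which the aryl ring could spread out. The forecaster reasoned that the trichloromethyl group would make O1 a good leaving partner. The forecaster thought that N9 would be slow to attack C8 because it would be only a modest nucleophile. The forecaster expected O1-C5 to break ahead of the formation of N9-C8. The forecaster reasoned that the aryl ring on C5 should lower the barrier somewhat, and it judged that the barrier could be pinned to one figure. The forecaster concluded that one concerted though asynchronous motion would join the two ends, so the path should run in one stage. The forecaster judged that the transition state would lie roughly midway between the two ends.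

For the numbers that follow, the level is B3LYP-D3(BJ)/def2-SVP in the gas phase and the energies are given in electronic energy, unless something else is named; a barrier is counted from the minimum at the reactant end of the path. Bond orders are Wiberg bond orders in the IAO basis.

Watch N9-C8 and O1-C5 in the calculation: 26% into the stretch of the path in which the bonds change, the electronic energy at B3LYP-D3(BJ)/def2-SVP in the gas phase stands at 26.3 kcal/mol above the minimum at the reactant end of the path; N9-C8 is 2.49 Å long (bond order 0.10), O1-C5 is 1.81 Å long (0.56).

Where does the transition state lie on the path? The transition state comes at 43% of the stretch of the path in which the bonds change. The blind forecast that the transition state would be central holds: judged by how far the bond changes have come at the transition state, 42% on average (under 40% early, over 60% late), the transition state is central; the per cent of the stretch says where it lies on the way, which is another measure.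

How high is the top of the path? The computed climb comes to a barrier of 36.2 kcal/mol in electronic energy above the minimum at the reactant end of the path at ωB97M-V/def2-TZVP//B3LYP-D3(BJ)/def2-SVP in the gas phase. Beside it stands a barrier of 28.7 kcal/mol in electronic energy above the minimum at the reactant end of the path at B3LYP-D3(BJ)/def2-SVP in the gas phase. The blind forecast of 28.0 kcal/mol for the barrier in electronic energy above the minimum at the reactant end of the path at B3LYP-D3(BJ)/def2-SVP in the gas phase was 0.7 kcal/mol too low, which counts as a hit.

Do O1-C5 and N9-C8 change together or one after the other? The blind forecast that O1-C5 would change before N9-C8 along the path holds: along the path O1-C5 changes before N9-C8. O1-C5 reaches half of its change at 34% of the stretch of the path in which the bonds change, and N9-C8 reaches half of its change at 63% of that stretch.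

On the shape of the path, the blind forecast that the path would run in one stage holds: the path has a single stage.

Then look at N9-C8 and O1-C5 once more: 97% into the stretch of the path in which the bonds change, the electronic energy at B3LYP-D3(BJ)/def2-SVP in the gas phase stands at 1.8 kcal/mol above the minimum at the reactant end of the path; N9-C8 is 1.58 Å long (bond order 0.89), O1-C5 is 2.46 Å long (0.03).

The point at 97% of that stretch is not the path's end: its energy stands 22.8 kcal/mol above the minimum at the product end of the path. The calculation gives a reaction energy of -21.0 kcal/mol in electronic energy between the minima at the two ends of the path at B3LYP-D3(BJ)/def2-SVP in the gas phase.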